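`[CH:1]#[N+:4][NH-:5].CC/[CH:3]=[CH:9]\C`

Study notes, for later me. Start with what sits on the reacting atoms. C1 carries one hydrogen and nothing else, N5 carries one hydrogen, and N4 between them carries no substituent. The formal charges are plus on N4 and minus on N5. On the other partner C3 bears an ethyl group and C9 a methyl group, and the two groups are cis across the double bond.

The whole step as drawn: `[CH:1]#[N+:4][NH-:5].CC/[CH:3]=[CH:9]\C>>CC[C@H:3]1[CH:1]=[N:4][NH:5][C@H:9]1C`.

As drawn, from left to right, this step is a 1,3-dipolar cycloaddition of a nitrile imine to an alkene.

Reading the two sides: two bonds form, C1-C3 and N5-C9. C3-C9 drops to a single bond. C1-N4 is drawn triple on the left and double on the right. The product is a five-membered ring of C1, N4, N5, C9 and C3, with the ethyl group on C3 and the methyl group on C9.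

Now the forecast from structures alone. The forecaster judged the parent nitrile imine to be highly reactive. The forecaster reasoned that the alkyl groups should raise the occupied orbital of the alkene and help the addition. Each substituted alkene carbon was expected to get in the way of its new bond. The forecaster concluded that the barrier should sit slightly above that of an unsubstituted alkene. The forecaster reasoned that trading two pi bonds for two sigma bonds should make the reaction energy strongly negative. Alkyl groups on the alkene were expected to slightly reduce the exothermicity through repulsion in the product.

Time for the calculation: the level is ωB97M-V/def2-TZVP//B3LYP-D3(BJ)/def2-SVP in the gas phase and the energies are given in electronic energy, unless something else is named; a barrier is counted from the separated molecules. For the saddle point the calculation finds a barrier of 9.7 kcal/mol in electronic energy above the separated molecules at ωB97M-V/def2-TZVP//B3LYP-D3(BJ)/def2-SVP in the gas phase. The blind forecast of 12.5 kcal/mol for the barrier in electronic energy above the separated molecules at ωB97M-V/def2-TZVP//B3LYP-D3(BJ)/def2-SVP in the gas phase lies 2.8 kcal/mol over the calculated value.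

Now through the kinds of energy, starting from that bare electronic value. Next comes a barrier of 10.9 kcal/mol in electronic energy with zero-point energy above the separated molecules at ωB97M-V/def2-TZVP//B3LYP-D3(BJ)/def2-SVP in the gas phase. The enthalpy of activation is the heat content of the transition state minus that of the reactants, meaning electronic energy plus zero-point and thermal energy at constant pressure. Here the step has a barrier of 10.2 kcal/mol in enthalpy above the separated molecules at ωB97M-V/def2-TZVP//B3LYP-D3(BJ)/def2-SVP in the gas phase. The free-energy count brings a barrier of 22.6 kcal/mol in free energy (harmonic, 1 atm) above the separated molecules at ωB97M-V/def2-TZVP//B3LYP-D3(BJ)/def2-SVP in the gas phase. With the low modes treated after Grimme the step shows a barrier of 22.6 kcal/mol in free energy (low modes after Grimme, 1 atm) above the separated molecules at ωB97M-V/def2-TZVP//B3LYP-D3(BJ)/def2-SVP in the gas phase. Moving the standard state brings a barrier of 20.7 kcal/mol in free energy (low modes after Grimme, 1 M) above the separated molecules at ωB97M-V/def2-TZVP//B3LYP-D3(BJ)/def2-SVP in the gas phase.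

Now the zero of the count. The saddle point stands at a barrier of 13.8 kcal/mol in electronic energy above the complex of the two partners at ωB97M-V/def2-TZVP//B3LYP-D3(BJ)/def2-SVP in the gas phase. The same zero in the free-energy count brings a barrier of 15.6 kcal/mol in free energy (low modes after Grimme, 1 atm) above the complex of the two partners at ωB97M-V/def2-TZVP//B3LYP-D3(BJ)/def2-SVP in the gas phase. Counted from the complex of the two partners the barrier in electronic energy at B3LYP-D3(BJ)/def2-SVP in the gas phase is 6.1 kcal/mol higher than counted from the separated molecules. Keep basis-set superposition in mind: with a double-zeta basis, partners that sit close use each other's basis functions, so the complex and the saddle point both come out a few kcal/mol too low relative to the separated molecules.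

Last, where the step leads. The path closes with a reaction energy in electronic energy between the minima at the two ends of the path at ωB97M-V/def2-TZVP//B3LYP-D3(BJ)/def2-SVP in the gas phase that comes to -63.8 kcal/mol. The path also has a reaction energy in electronic energy between the minima at the two ends of the path at B3LYP-D3(BJ)/def2-SVP in the gas phase that comes to -56.2 kcal/mol. The two sides also show a reaction energy in electronic energy between the separate, relaxed molecules of the two sides at ωB97M-V/def2-TZVP//B3LYP-D3(BJ)/def2-SVP in the gas phase that comes to -68.2 kcal/mol. The blind forecast of -46.0 kcal/mol for the reaction energy in electronic energy between the separate, relaxed molecules of the two sides at ωB97M-V/def2-TZVP//B3LYP-D3(BJ)/def2-SVP in the gas phase lies 22.2 kcal/mol over the calculated value.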